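A: We start at the reactant end of the path, with a single molecule and one reacting ring. The step as drawn is `O=C(C(F)(F)F)[C:8]1=[CH:9][C@@H:3](c2ccccc2)[N:7]=[N:5][CH2:1]1>>O=C(C(F)(F)F)[C:8](/[CH:9]=[CH:3]\c1ccccc1)=[CH2:1].[N:7]#[N:5]`.

B: Go round the ring for me, atom by atom.

A: Six atoms: C8, C9, C3, N7, N5 and C1, with C1 bonded back to C8. C8 carries the trifluoroacetyl group and is doubly bonded to C9. C9 has one hydrogen. C3 is a stereocentre with one hydrogen and the phenyl group. N7 and N5 are joined by a double bond, and C1 is a methylene carbon. C3 and C1 are the two carbons that hold the nitrogens, N7 on C3 and N5 on C1.

B: Now tell me what the arrow asks of those atoms.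

A: C3-N7 breaks and C1-N5 breaks. C3-C9 rises to a double bond, C8-C1 rises to a double bond, C9-C8 drops to a single bond, and N5-N7 rises to a triple bond. The ring is gone on the right: the two nitrogens leave as `N#N`, and the four ring carbons stay in an open chain, `[CH2:1]=[C:8](/[CH:9]=[CH:3]\c1ccccc1)C(=O)C(F)(F)F`. The phenyl group stays on C3 and the trifluoroacetyl group stays on C8.

A: The step drawn here, read from left to right, is a retro-Diels-Alder loss of dinitrogen from a 3,6-dihydropyridazine to a diene.

B: We will need energies and bond orders. Set the terms.

A: The level is B3LYP-D3(BJ)/def2-SVP in the gas phase and the energies are given in electronic energy, unless something else is named; a barrier is counted from the minimum at the reactant end of the path. Also, by bond order is meant the Wiberg bond order in the IAO basis, by charge the IAO charge.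

B: How long are C3-N7 and C1-N5 close to the reactant end of the stretch in which they change, and what is the energy there?

A: In the calculation, 2% into the stretch of the path in which the bonds change, the electronic energy at B3LYP-D3(BJ)/def2-SVP in the gas phase stands at 2.5 kcal/mol above the minimum at the reactant end of the path; C3-N7 is 1.62 Å long (bond order 0.82), C1-N5 is 1.51 Å long (0.93).

B: Where does the transition state lie?

A: The transition state comes at 33% of the stretch of the path in which the bonds change. Judged by how far the bond changes have come, the transition state is early. The path has a single stage.

B: How high is the barrier?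

A: The calculation gives a barrier of 7.3 kcal/mol in electronic energy above the minimum at the reactant end of the path at B3LYP-D3(BJ)/def2-SVP in the gas phase. Beside it stands a barrier of 12.5 kcal/mol in electronic energy above the minimum at the reactant end of the path at ωB97M-V/def2-TZVP//B3LYP-D3(BJ)/def2-SVP in the gas phase.

B: C3 and C1 are still the atoms to watch, with N7 and N5 on them. What do C3-N7 and C1-N5 look like past the transition state?

A: On the computed path, 76% into the stretch of the path in which the bonds change, the electronic energy at B3LYP-D3(BJ)/def2-SVP in the gas phase stands at 9.0 kcal/mol below the minimum at the reactant end of the path; C3-N7 is 2.42 Å long (bond order 0.09), C1-N5 is 2.17 Å long (0.16). At 76% of that stretch the path is not yet at its end: the energy there lies 21.2 kcal/mol above the minimum at the product end of the path. The step has a reaction energy of -30.2 kcal/mol in electronic energy between the minima at the two ends of the path at B3LYP-D3(BJ)/def2-SVP in the gas phase.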